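On seeing `COC(=O)C[N+:9](=[CH2:8])[O-:3].FC[C:2]#[CH:5]>>COC(=O)C[N:9]1[CH2:8][CH:5]=[C:2](CF)[O:3]1`, the forecaster thought that the nitrone would add across the triple bond in one transition state. It pictured the two ends of the dipole reaching the two alkyne carbons.

The step drawn here, read from left to right, is a 1,3-dipolar cycloaddition of a nitrone to an alkyne.

Partner A is `[CH2:8]=[N+:9]([O-:3])CC(=O)OC`, which bears O3, C8 and N9, and partner B is `[CH:5]#[C:2]CF`, which bears C2 and C5. Read off the drawing, C8-C5 and O3-C2 are the two bonds that form, and the ring of the product holds N9, C8, C5, C2 and O3. C8-N9 drops to a single bond, and the triple bond C5-C2 ends as a double bond. N9 bears a formal positive charge and O3 a formal negative charge in partner A, and the product shows neither charge. C8 carries two hydrogens and no other group. C5 carries one hydrogen, and the fluoromethyl group stands on C2, the carbon that meets O3. The ester group lies on the chain attached to N9, outside the new ring.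

How high should the barrier be? The forecaster judged the fluoromethyl group to be a mild inductive withdrawer, with no strong activation of the triple bond. The ester group should matter little from its place one atom removed from the reacting centres. The forecaster assumed that alkynes would react a little less readily with nitrones than alkenes. It also thought that the chosen functional would give somewhat high barriers for cycloadditions. From these points the forecaster inferred a definite figure for the barrier above the complex of the two partners.

What should the saddle point look like? The forecaster expected the two forming bonds to differ in length. It reasoned that carbon-carbon bond formation would run ahead, with C8-C5 the shorter bond and O3-C2 the longer one. It assumed that both distances would stay far from their final values. It concluded that the position of the transition state would be central.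

What kind of path links the two ends? The path runs in one stage, and the saddle point on it has a single imaginary frequency of 401i cm-1. In the motion across that saddle, of the stretching of the two forming bonds in the imaginary mode, C8-C5 makes up 71%.

Which distances does the saddle point have? The optimised structure has C8-C5 at 2.16 Å at the transition state; the forecast of 2.20 Å for C8-C5 was 0.04 Å too long, which counts as a hit. At the oxygen end of the dipole the structure shows O3-C2 at 2.20 Å. The forecast of 2.35 Å for O3-C2 was 0.15 Å too long, which counts as a hit. The closed ring has C8-C5 at 1.51 Å at the product end of the path and O3-C2 at 1.37 Å.

Now the bonding itself, where by bond order is meant the Wiberg bond order in the IAO basis, by charge the IAO charge, at B3LYP-D3(BJ)/def2-SVP. The two new contacts carry a bond order of 0.36 for C8-C5 at the transition state and a bond order of 0.26 for O3-C2. Inside the two partners the bonds stand at a bond order of 1.39 for C8-N9, a bond order of 2.50 for C5-C2 and a bond order of 1.24 for N9-O3. Set against both ends of the path, C8-C5 stands at 35% of its change in bond order, and O3-C2 stands at 25% of its change in bond order. On average the two forming bonds stand at 30% of their change in bond order; the blind forecast that the transition state would be central does not hold: the transition state is early.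

Which way do the electrons pass between the partners? Among the frontier orbitals, the gap from the HOMO of partner B to the LUMO of partner A at B3LYP-D3(BJ)/def2-SVP, 6.9 eV, is larger than the gap from the HOMO of partner A to the LUMO of partner B at B3LYP-D3(BJ)/def2-SVP, 6.4 eV. At the saddle point, partner A has given up 0.04 e of charge at the transition state, and partner B has taken up 0.04 e of charge at the transition state.

Energies come next, and unless something else is named, barriers are counted from the complex of the two partners and given in electronic energy, in the gas phase, at ωB97M-V/def2-TZVP//B3LYP-D3(BJ)/def2-SVP. What does it cost to bring the partners into their saddle-point shapes? In the calculation, the electronic distortion energy of partner B at B3LYP-D3(BJ)/def2-SVP in the gas phase, 8.2 kcal/mol, is smaller than that of partner A, 13.6 kcal/mol. Against that cost stands an electronic interaction energy of -20.9 kcal/mol between the two distorted partners at the transition state at B3LYP-D3(BJ)/def2-SVP in the gas phase.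

What lies at the far end of the path? The closed ring comes with a -48.8 kcal/mol reaction energy between the minima at the two ends of the path, in electronic energy at ωB97M-V/def2-TZVP//B3LYP-D3(BJ)/def2-SVP in the gas phase.

How high is the pass between the complex and that ring? The calculation arrives at a barrier that comes to 14.5 kcal/mol above the complex of the two partners, in electronic energy at ωB97M-V/def2-TZVP//B3LYP-D3(BJ)/def2-SVP in the gas phase. The blind forecast of 18.0 kcal/mol for the barrier in electronic energy above the complex of the two partners at ωB97M-V/def2-TZVP//B3LYP-D3(BJ)/def2-SVP in the gas phase was 3.5 kcal/mol too high.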